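Notes to self on this step, structures only to begin with. In `CC(C)(C)[N+:9](=[CH2:5])[O-:7]` a tert-butyl group sits on N9, which carries the formal positive charge. O7, with the formal negative charge, sits on the same nitrogen, and C5 is a methylene end doubly bonded to N9. In `COC(=O)[CH:4]=[CH2:6]` the methoxycarbonyl group sits on C4, and the neighbour of C4 is C6, a methylene end. C5 and C6 bear only hydrogens, while each of the two atoms next to the new ring positions carries something heavy: N9 its tert-butyl group, C4 its ester group.

The step as drawn is `CC(C)(C)[N+:9](=[CH2:5])[O-:7].COC(=O)[CH:4]=[CH2:6]>>COC(=O)[C@@H:4]1[CH2:5][N:9](C(C)(C)C)[O:7][CH2:6]1`.

The step drawn here, read from left to right, is a 1,3-dipolar cycloaddition of a nitrone to an alkene.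

Reading the two sides against each other: C5-C4 and O7-C6 are the new bonds, and they close a five-membered ring in `COC(=O)[C@H:4]1[CH2:6][O:7][N:9](C(C)(C)C)[CH2:5]1`. C5-N9 drops to a single bond, and C4-C6 drops to a single bond as well.

The saddle point and the minima on both sides were optimised at B3LYP-D3(BJ)/def2-SVP in gas phase. At the saddle point the reacting atoms form a ring of five atoms, and the saddle's shape is endo, with the ester carbonyl group s-cis to the reacting C4-C6 double bond. Every other level here is a single point on those geometries.

Three things are open. How high is the barrier? How far does that number differ from level to level? And what happens to it when the count starts somewhere else?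

The level is B3LYP-D3(BJ)/def2-SVP in the gas phase, the energies are given in electronic energy and a barrier is counted from the separated molecules, unless something else is named. The step has a barrier that comes to 1.0 kcal/mol in electronic energy above the separated molecules at B3LYP-D3(BJ)/def2-SVP in the gas phase. The first single point gives a barrier that comes to 9.7 kcal/mol in electronic energy above the separated molecules at B3LYP/6-31G(d)//B3LYP-D3(BJ)/def2-SVP in the gas phase. The second single point gives a barrier that comes to 4.1 kcal/mol in electronic energy above the separated molecules at PBE0-D3(BJ)/def2-TZVP//B3LYP-D3(BJ)/def2-SVP in the gas phase.

Now the two ends of the step, separated reactants against product. The geometry's own level gives a -28.7 kcal/mol reaction energy in electronic energy between the separate, relaxed molecules of the two sides at B3LYP-D3(BJ)/def2-SVP in the gas phase. Next comes a -23.2 kcal/mol reaction energy in electronic energy between the separate, relaxed molecules of the two sides at B3LYP/6-31G(d)//B3LYP-D3(BJ)/def2-SVP in the gas phase. The last entry is a -31.1 kcal/mol reaction energy in electronic energy between the separate, relaxed molecules of the two sides at PBE0-D3(BJ)/def2-TZVP//B3LYP-D3(BJ)/def2-SVP in the gas phase.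

Back to the barrier: how far does each single point stand from the geometry's own level? I take them in the same order as before. With B3LYP-D3(BJ)/def2-SVP as the reference, B3LYP/6-31G(d)//B3LYP-D3(BJ)/def2-SVP gives a barrier, counted from the separated molecules, that is 8.7 kcal/mol higher, in electronic energy in the gas phase. With B3LYP-D3(BJ)/def2-SVP as the reference, PBE0-D3(BJ)/def2-TZVP//B3LYP-D3(BJ)/def2-SVP gives a barrier, counted from the separated molecules, that is 3.1 kcal/mol higher, in electronic energy in the gas phase.

Last comes the starting point of the count. On the reactant side of the path the two molecules also sit together as a complex, and from there the step has a barrier that comes to 11.1 kcal/mol in electronic energy above the complex of the two partners at B3LYP-D3(BJ)/def2-SVP in the gas phase. Counted from the complex of the two partners the barrier in electronic energy at B3LYP-D3(BJ)/def2-SVP in the gas phase is 10.1 kcal/mol higher than counted from the separated molecules. The depth of the complex is no sharp number here: in a double-zeta basis close partners borrow each other's basis functions, and that lowers both the complex and the transition state by a few kcal/mol against the separated molecules.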